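`CC[n:5]1[n:1][c:9](CC(C)C)[o:7][c:8]1=O`

An ethyl group sits on N5 and an isobutyl group on C9 in the step as drawn: `CC[n:5]1[n:1][c:9](CC(C)C)[o:7][c:8]1=O>>CC[N-:5][N+:1]#[C:9]CC(C)C.O=[C:8]=[O:7]`. The step drawn here, read from left to right, is a loss of carbon dioxide from a 1,3,4-oxadiazol-2(3H)-one to a nitrile imine. On the left stands a single molecule, `CC[n:5]1[n:1][c:9](CC(C)C)[o:7][c:8]1=O`, built on a five-membered ring of N5, N1, C9, O7 and C8. C8 is the carbonyl carbon: it carries an oxygen outside the ring and is bonded to N5 and to O7. C9 is bonded to O7, and its isobutyl group reaches the ring through a methylene carbon, which leads on to a carbon with two methyl groups. N1 stands between N5 and C9 and has no substituent. On the right stand two molecules. One is `CC[N-:5][N+:1]#[C:9]CC(C)C`, an open chain running from N5 through N1 to C9, with a formal negative charge on N5 and a formal positive charge on N1. The other is `O=[C:8]=[O:7]`, carbon dioxide, whose carbon is C8 and whose two oxygens are O7 and the old carbonyl oxygen. Two bonds break, C9-O7 and N5-C8, and no bond forms between atoms that stood apart on the left. C8-O7 rises to a double bond, and C9-N1 is drawn as a triple bond on the right. Electronic energies in the gas phase are used throughout; each reaction energy is taken between the separate, relaxed molecules of the two sides; the geometries come from B3LYP-D3(BJ)/def2-SVP and stay the same at both levels. This step's reaction energy reads 52.1 kcal/mol at M06-2X/def2-TZVP and 54.3 kcal/mol at ωB97M-V/def2-TZVP: the reaction energy shifts by +2.2 kcal/mol. Over 111 counted steps of this class, the shift has a median of +2.5 kcal/mol, eight of ten from +1.6 kcal/mol to +3.8 kcal/mol; among those counted, this step lies inside that span. On a further step of the class, the class's rule gives its reaction energy at ωB97M-V/def2-TZVP as the one at M06-2X/def2-TZVP plus 2.5 kcal/mol; the margin is 1.3 kcal/mol, that span's farthest reach from its median; what the margin covers is the shift's spread among the counted steps, not the error of either level. Worked on this step, 52.1 kcal/mol plus 2.5 kcal/mol makes 54.6 kcal/mol; the calculation at ωB97M-V/def2-TZVP has 54.3 kcal/mol, 0.3 kcal/mol away, inside the margin.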